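On the nitrile oxide `[O-:2][N+:4]#[C:5]c1ccc(F)cc1`, the carbon C5 carries a para-fluorophenyl group: a benzene ring joined to C5 through one ring carbon, with fluorine on the ring carbon opposite. This aryl group is the only substituent on C5. C5 is triply bonded to N4, which bears a formal positive charge, and N4 is singly bonded to O2, which bears a formal negative charge. The three atoms form an unbranched chain, with the aryl group at its carbon end and a terminal oxygen at the other. The partner `[CH:9]1=[CH:7]C1` is cyclopropene, a ring of three carbons. Its alkene carbons, C7 and C9, each carry one hydrogen and no other substituent, and both are bonded to the ring's methylene carbon. As drawn, these two alkene carbons are equivalent in the free molecule. The reaction is `Fc1ccc([C:5]#[N+:4][O-:2])cc1.C1[CH:7]=[CH:9]1>>Fc1ccc([C:5]2=[N:4][O:2][C@@H:9]3C[C@H:7]23)cc1`. A new bond C5-C7 forms between the nitrile oxide carbon and one alkene carbon, and a new bond O2-C9 forms between the oxygen and the other alkene carbon. C5-N4 drops to a double bond, and C7-C9 drops to a single bond. The product `Fc1ccc([C:5]2=[N:4][O:2][C@@H:9]3C[C@H:7]23)cc1` has no formal charges on N4 and O2. Its ring of five atoms runs through C5, N4, O2, C9 and C7, and it shares the C7-C9 edge with a ring of three atoms, whose third member is the methylene carbon. The para-fluorophenyl group stays on C5, now a ring carbon bonded to N4 and C7. C7 and C9 each keep their hydrogen, and both are drawn with a defined configuration.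

This reaction's class has a card, which rests on 54 reactions of our own computing; each is, as drawn, a 1,3-dipolar cycloaddition of a nitrile oxide to an alkene, and has a path that joins its two ends; all of them pair a nitrile oxide with a cyclopropene. A barrier counts from the separated molecules; all energies are electronic, at ωB97M-V/def2-TZVP//B3LYP-D3(BJ)/def2-SVP in the gas phase. The card's barriers have a median of 9.7 kcal/mol; eight of ten lie between 8.6 kcal/mol and 12.7 kcal/mol. With each member left out in turn, the median of the others misses its barrier by 1.4 kcal/mol on the mean and comes within two kcal/mol for 70% of them. The card's estimate for this reaction, made without it, comes to 9.7 kcal/mol. Computed for this reaction itself, the barrier is 9.4 kcal/mol. This barrier lies inside the span in which eight of ten of the card's barriers lie. The estimate came out 0.3 kcal/mol too high, a miss smaller than the card's mean error of 1.4 kcal/mol. At the saddle point, for C5-C7 eight of ten of the card's reactions have 2.26 Å to 2.31 Å, the card estimates 2.28 Å, and the calculation gives 2.27 Å; for O2-C9 eight of ten of the card's reactions have 2.35 Å to 2.52 Å, the card estimates 2.43 Å, and the calculation gives 2.42 Å. Judged by how far the bond changes have come, the transition state is early.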